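Start with what is drawn: `C[C:9](/[CH:6]=[N:5]/c1ccco1)=[N+:2]=[N-:3]>>C[c:9]1[cH:6][n:5](-c2ccco2)[n:3][n:2]1`. C9 bears the methyl group and is doubly bonded to N2. N2 and N3 make up the diazo unit, with a formal positive charge on N2 and a formal negative charge on N3. C6 bears one hydrogen and is doubly bonded to N5, and N5 bears the furan ring through a ring carbon next to the ring oxygen. The new bond drawn is N5-N3. The product has a five-membered ring of three nitrogens and two carbons.

The step drawn here, read from left to right, is a ring closure of an alpha-diazoimine to a 1,2,3-triazole.

What can be said before any energy is known? The forecaster reasoned that the lone pair of N5 would attack N3. It expected the main cost to lie in bending the diazo unit and pyramidalizing N5. The forecaster assumed that the furan ring would temper the nucleophilicity of N5. The forecaster argued that trading the high-energy diazo group for the ring would release energy. It concluded that the closure would be exothermic.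

So how high is the climb, and measured in what? Unless something else is named, an energy here is an electronic energy at ωB97M-V/def2-TZVP on geometries from B3LYP-D3(BJ)/def2-SVP in the gas phase, and a barrier is counted from the minimum at the reactant end of the path. The closure has to pass a 10.0 kcal/mol barrier in electronic energy above the minimum at the reactant end of the path at ωB97M-V/def2-TZVP//B3LYP-D3(BJ)/def2-SVP in the gas phase. On the height of the climb, the blind forecast of 11.0 kcal/mol for the barrier in electronic energy above the minimum at the reactant end of the path at ωB97M-V/def2-TZVP//B3LYP-D3(BJ)/def2-SVP in the gas phase lies 1.0 kcal/mol over the calculated value and counts as a hit.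

Is a bare electronic energy enough? Zero-point energy is the vibrational energy that a molecule keeps even in its lowest quantum state. With that term included, the calculation gives a 9.8 kcal/mol barrier in electronic energy with zero-point energy above the minimum at the reactant end of the path at ωB97M-V/def2-TZVP//B3LYP-D3(BJ)/def2-SVP in the gas phase. Next in line comes a 9.1 kcal/mol barrier in enthalpy above the minimum at the reactant end of the path at ωB97M-V/def2-TZVP//B3LYP-D3(BJ)/def2-SVP in the gas phase. A step on brings an 11.3 kcal/mol barrier in free energy (harmonic, 1 atm) above the minimum at the reactant end of the path at ωB97M-V/def2-TZVP//B3LYP-D3(BJ)/def2-SVP in the gas phase. What do the low modes do? Their treatment yields a 10.8 kcal/mol barrier in free energy (low modes after Grimme, 1 atm) above the minimum at the reactant end of the path at ωB97M-V/def2-TZVP//B3LYP-D3(BJ)/def2-SVP in the gas phase. And the standard state? Changing it yields an 11.3 kcal/mol barrier in free energy (harmonic, 1 M) above the minimum at the reactant end of the path at ωB97M-V/def2-TZVP//B3LYP-D3(BJ)/def2-SVP in the gas phase, and beside it stands a 10.8 kcal/mol barrier in free energy (low modes after Grimme, 1 M) above the minimum at the reactant end of the path at ωB97M-V/def2-TZVP//B3LYP-D3(BJ)/def2-SVP in the gas phase.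

Does the answer hang on the method? On unchanged geometries, the barrier in electronic energy above the minimum at the reactant end of the path in the gas phase, always with the saddle point and the minima on both sides as optimised at B3LYP-D3(BJ)/def2-SVP, comes to 8.5 kcal/mol at B3LYP-D3(BJ)/def2-SVP, 12.5 kcal/mol at M06-2X/6-311+G(d,p), 9.3 kcal/mol at PBE0-D3(BJ)/def2-TZVP and 10.0 kcal/mol at ωB97M-V/def2-TZVP. How far does each alternative stand from the starting point? In electronic energy in the gas phase, the change from B3LYP-D3(BJ)/def2-SVP to M06-2X/6-311+G(d,p)//B3LYP-D3(BJ)/def2-SVP raises the barrier, counted from the minimum at the reactant end of the path, by 4.0 kcal/mol. For the other alternative, in electronic energy in the gas phase, the change from B3LYP-D3(BJ)/def2-SVP to PBE0-D3(BJ)/def2-TZVP//B3LYP-D3(BJ)/def2-SVP moves the barrier, counted from the minimum at the reactant end of the path, by 0.7 kcal/mol, which counts as about the same.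

What of a surrounding medium? Going from the gas phase to a conductor-like polarizable continuum model of toluene at B3LYP-D3(BJ)/def2-SVP, in electronic energy, moves the barrier, counted from the minimum at the reactant end of the path, by 0.6 kcal/mol, which counts as about the same. With a change of model, going from the gas phase to the SMD (solvation model based on density) continuum model of toluene at B3LYP-D3(BJ)/def2-SVP, in electronic energy, moves the barrier, counted from the minimum at the reactant end of the path, by 0.2 kcal/mol, which counts as about the same. Finally, going from the gas phase to the SMD (solvation model based on density) continuum model of acetonitrile at B3LYP-D3(BJ)/def2-SVP, in electronic energy, moves the barrier, counted from the minimum at the reactant end of the path, by 0.4 kcal/mol, which counts as about the same.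

Where does the step lead? The closure ends with a reaction energy of -20.6 kcal/mol in electronic energy between the minima at the two ends of the path at ωB97M-V/def2-TZVP//B3LYP-D3(BJ)/def2-SVP in the gas phase. The geometry's own method records a reaction energy of -13.9 kcal/mol in electronic energy between the minima at the two ends of the path at B3LYP-D3(BJ)/def2-SVP in the gas phase. The blind forecast of -32.0 kcal/mol for the reaction energy in electronic energy between the minima at the two ends of the path at ωB97M-V/def2-TZVP//B3LYP-D3(BJ)/def2-SVP in the gas phase lies 11.4 kcal/mol under the calculated value.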